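Which bonds have to be made and broken in `C[C@H:7]([OH:9])[C@@:8](C)(O)[C:6]#N>>C[C@@H:7]([C:6]#N)[C:8](C)(O)[OH:9]`? The steps classed with this one are steps that start from one molecule, taken from two public data sets and computed anew; they share one pattern of bonds with it: a carbon-carbon bond forms, a carbon-oxygen bond forms, a carbon-carbon bond breaks and a carbon-oxygen bond breaks. In the steps of one class the same bonds change and the same ones share an atom; the members have at most 10 non-hydrogen atoms. The reactant is an open-chain nitrile with hydroxyl groups on two neighbouring carbons, C7 and C8. C7 bears a methyl group, a hydrogen and the hydroxyl group of O9. C8 bears a methyl group, a further hydroxyl group and the cyano group, attached through its carbon C6. Both C7 and C8 are stereocentres as drawn. The answer to the question is four bonds: C7-C6 and C8-O9 form, C8-C6 and C7-O9 break. C6 and O9 are the two atoms that change partner, each between C7 and C8. At the saddle point the reacting atoms C6, C7, O9 and C8 form a ring of four atoms. In the product C7 bears the cyano group beside its methyl group and hydrogen, and C8 bears two hydroxyl groups on the one carbon beside its methyl group, with no stereo mark left at C8 as drawn. In this class one molecule passes through the saddle point; its barriers here are measured from the minimum at the reactant end of the path, at B3LYP-D3(BJ)/def2-SVP, gas phase, on that level's own geometries and harmonic frequencies. The energy that vibrations keep at absolute zero, the zero-point energy, differs between starting point and saddle point: that difference is added to the electronic barrier. In electronic energy the barrier is 84.2 kcal/mol, with zero-point energy 80.9 kcal/mol: this step's correction comes to -3.3 kcal/mol. -4.3 kcal/mol is the median correction over 92 of the class's steps, and -5.2 kcal/mol to -3.1 kcal/mol holds four in five of them; the step told here lies inside that range. With 4.3 kcal/mol taken off, the electronic barrier met the barrier with zero-point energy within 1.2 kcal/mol in at least four of five counted steps; the same serves for a further step of the class. What the median correction gives here, 79.9 kcal/mol, misses the computed 80.9 kcal/mol by 1.0 kcal/mol: inside the margin.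

How often such an estimate holds was counted on some computed cases of the class; for further cases it may hold less often.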